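The question: in the step `C/C(CC#N)=[C:4]1/[CH2:2][C:1](=O)[O:3]1>>CC(CC#N)=[C:4]=[CH2:2].O=[C:1]=[O:3]`, which bonds change, in what sequence, and how high is the barrier?

C4 carries the exocyclic double bond, whose far carbon bears a methyl group and a side chain ending in a cyano group. C4 is also bonded to O3 and to the methylene carbon C2. C2 is joined to the carbonyl carbon C1, and C1 is bonded to O3. The lactone ring of the reactant is four-membered. Two bonds break, C2-C1 and O3-C4. C2-C4 rises to a double bond, and C1-O3 rises to a double bond. As drawn, from left to right, this step is a loss of carbon dioxide from a 4-alkylidene beta-lactone to an allene.

The forecaster reasoned that both bonds would go through a single transition state with no intermediate on the way. Breaking O3-C4 in advance was expected to be costly, since C4 would have to become a vinyl cation. The forecaster argued that breaking C2-C1 first would put delocalised allylic negative character on C2 and that the carboxyl fragment would carry the positive end. C2-C1 was therefore expected to change before O3-C4. The forecaster thought that strong sigma bonds would weaken before the new pi systems were established, and it thought that the allylic position of C2 would lower the barrier somewhat. The transition state should sit midway, since the bonds would have to lengthen before carbon dioxide could linearise.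

In what follows, barriers are counted from the minimum at the reactant end of the path; unless something else is named they are given in electronic energy, in the gas phase, at B3LYP-D3(BJ)/def2-SVP. Throughout, charges are IAO charges and bond orders are Wiberg bond orders in the IAO basis.

Take the bonds C2-C1 and O3-C4. 5% into the stretch of the path in which the bonds change, the electronic energy at B3LYP-D3(BJ)/def2-SVP in the gas phase stands at 12.3 kcal/mol above the minimum at the reactant end of the path; C2-C1 is 1.53 Å long (bond order 0.93), O3-C4 is 1.62 Å long (0.86).

Which bond changes sooner along the path? The blind forecast that C2-C1 would change before O3-C4 along the path does not hold: along the path O3-C4 changes before C2-C1. O3-C4 is half changed at 42% of the stretch of the path in which the bonds change, and C2-C1 is half changed at 62% of that stretch. On the shape of the path, the blind forecast that the path would run in one stage holds: the path has a single stage.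

Where does the transition state lie? The transition state lies at 58% of the stretch of the path in which the bonds change. O3-C4 is further along than C2-C1 at the transition state. The blind forecast that the transition state would be central does not hold: judged by how far the bond changes have come at the transition state, 62% on average (under 40% early, over 60% late), the transition state is late; the per cent of the stretch says where it lies on the way, which is another measure.

How high is this point? The calculation gives a barrier of 52.9 kcal/mol in electronic energy above the minimum at the reactant end of the path at ωB97M-V/def2-TZVP//B3LYP-D3(BJ)/def2-SVP in the gas phase, beside a barrier of 49.0 kcal/mol in electronic energy above the minimum at the reactant end of the path at B3LYP-D3(BJ)/def2-SVP in the gas phase. The blind forecast of 36.0 kcal/mol for the barrier in electronic energy above the minimum at the reactant end of the path at B3LYP-D3(BJ)/def2-SVP in the gas phase was 13.0 kcal/mol too low.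

Now C2-C1 and O3-C4 once more. 73% into the stretch of the path in which the bonds change, the electronic energy at B3LYP-D3(BJ)/def2-SVP in the gas phase stands at 43.3 kcal/mol above the minimum at the reactant end of the path; C2-C1 is 1.95 Å long (bond order 0.30), O3-C4 is 2.24 Å long (0.06). At 73% of that stretch the path is not yet at its end: the energy there lies 44.9 kcal/mol above the minimum at the product end of the path. The step has a reaction energy of -1.6 kcal/mol in electronic energy between the minima at the two ends of the path at B3LYP-D3(BJ)/def2-SVP in the gas phase.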